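Notes to self, for the next read-through. All four paths start from the same pair: the dipole `C/[N+:9]([CH2-:1])=[CH:6]/[C:4](C)=O` and the alkene `C1CC1[CH:5]=[CH2:2]`. Every product holds a five-membered ring with one nitrogen in it. On the reacting side, the two ends of the dipole, C1 and C6, each bond to one alkene carbon, C2 or C5, and the alkene bond C2-C5 drops to a single bond, as does the dipole's C6-N9 double bond. C6 keeps its acetyl group and C5 keeps its cyclopropyl group. All four transition states are s-cis at that acetyl carbonyl.

The fork has two layers. Layer one is which carbon meets which. Here is the pairing with the substituted carbons apart, as drawn for the exo case: `C/[N+:9]([CH2-:1])=[CH:6]/[C:4](C)=O.C1CC1[CH:5]=[CH2:2]>>C[N:9]1[CH2:1][C@H:5](C2CC2)[CH2:2][C@@H:6]1[C:4](C)=O`. C6-C2 and C1-C5 form, and a methylene carbon sits between the carbon with the cyclopropyl group and the carbon with the acetyl group. Here is the other pairing, as drawn for the endo case: `C/[N+:9]([CH2-:1])=[CH:6]/[C:4](C)=O.C1CC1[CH:5]=[CH2:2]>>C[N:9]1[CH2:1][CH2:2][C@@H:5](C2CC2)[C@@H:6]1[C:4](C)=O`. C6-C5 and C1-C2 form, and the two substituted carbons end up bonded to each other.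

Layer two is a name, endo or exo, and the bonds stay the same across it. Endo means the reference group, cyclopropyl here, points to the side of the dipole's middle atom; exo means it points away from it. The endo substituted carbons apart path leads to `CC(=O)[C@H]1C[C@H](C2CC2)CN1C`, and the exo substituted carbons bonded path leads to `CC(=O)[C@@H]1[C@H](C2CC2)CCN1C`.

Convention for these notes: by bond order is meant the Wiberg bond order in the IAO basis, at B3LYP-D3(BJ)/def2-SVP. Open questions: how far has each new bond come at each transition state? How high is each barrier? Does any path stand apart from its rivals?

Start with the exo substituted carbons apart path. Its saddle point has lengths of 2.46 Å for C6-C2 and 2.22 Å for C1-C5 at the transition state of the exo substituted carbons apart path. On progress, C6-C2 has made 27% of its change in bond order, and C1-C5 has made 38% of its change in bond order.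

Now the other pairing, on the endo substituted carbons bonded path. The optimised structure has lengths of 2.57 Å for C6-C5 and 2.17 Å for C1-C2 at the transition state of the endo substituted carbons bonded path. Here C6-C5 has made 21% of its change in bond order, and C1-C2 has made 38% of its change in bond order.

Back to the apart pairing, this time on the endo substituted carbons apart path, whose saddle point shows lengths of 2.47 Å for C6-C2 and 2.20 Å for C1-C5 at the transition state of the endo substituted carbons apart path. Progress next: C6-C2 has made 26% of its change in bond order, and C1-C5 has made 37% of its change in bond order.

That leaves the exo substituted carbons bonded path, with lengths of 2.69 Å for C6-C5 and 2.15 Å for C1-C2 at the transition state of the exo substituted carbons bonded path. For this one, C6-C5 has made 21% of its change in bond order, and C1-C2 has made 39% of its change in bond order.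

How high do these four saddle points stand? Unless the sentence names something else, read every energy as electronic energy at ωB97M-V/def2-TZVP on geometries from B3LYP-D3(BJ)/def2-SVP in the gas phase and every barrier as measured from the separated molecules. The calculation gives a 5.8 kcal/mol barrier in electronic energy above the separated molecules at ωB97M-V/def2-TZVP//B3LYP-D3(BJ)/def2-SVP in the gas phase on the exo substituted carbons apart path. Beside it stands a 6.0 kcal/mol barrier in electronic energy above the separated molecules at ωB97M-V/def2-TZVP//B3LYP-D3(BJ)/def2-SVP in the gas phase on the endo substituted carbons bonded path. Then there is a 7.0 kcal/mol barrier in electronic energy above the separated molecules at ωB97M-V/def2-TZVP//B3LYP-D3(BJ)/def2-SVP in the gas phase on the endo substituted carbons apart path. The remaining path shows a 5.6 kcal/mol barrier in electronic energy above the separated molecules at ωB97M-V/def2-TZVP//B3LYP-D3(BJ)/def2-SVP in the gas phase on the exo substituted carbons bonded path.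

Put the two exo paths side by side. The barrier in electronic energy above the separated molecules at ωB97M-V/def2-TZVP//B3LYP-D3(BJ)/def2-SVP in the gas phase of the exo substituted carbons bonded path and that of the exo substituted carbons apart path lie 0.2 kcal/mol apart, which counts as about the same. The exo substituted carbons bonded path and the exo substituted carbons apart path lie too close to name a winner. Two further pairs deserve a line. The barrier in electronic energy above the separated molecules at ωB97M-V/def2-TZVP//B3LYP-D3(BJ)/def2-SVP in the gas phase of the endo substituted carbons bonded path and that of the exo substituted carbons bonded path lie 0.4 kcal/mol apart, which counts as about the same. Going from the exo substituted carbons bonded path to the endo substituted carbons apart path raises the barrier in electronic energy above the separated molecules at ωB97M-V/def2-TZVP//B3LYP-D3(BJ)/def2-SVP in the gas phase by 1.4 kcal/mol, from 5.6 kcal/mol to 7.0 kcal/mol. Across the four, the calculation finds a range of 1.4 kcal/mol between the lowest and the highest value of the barrier in electronic energy above the separated molecules at ωB97M-V/def2-TZVP//B3LYP-D3(BJ)/def2-SVP in the gas phase in the series.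

What sets the transition states apart? Take the bonded pairing. At the transition state of the exo substituted carbons bonded path, C1-C2 is further along than C6-C5. At the transition state of the endo substituted carbons bonded path, C6-C5 is less advanced than C1-C2. Now the apart pairing, one name at a time. C6-C2 at the transition state of the exo substituted carbons apart path, 2.46 Å, is longer than C1-C5, 2.22 Å. C1-C5 at the transition state of the endo substituted carbons apart path, 2.20 Å, is shorter than C6-C2, 2.47 Å. Where on the way to the products do these saddle points sit? The transition state is early in all four paths.

One question remains: how much energy does each ring closure release? Closing the ring gives a reaction energy on the exo substituted carbons apart path of -56.1 kcal/mol in electronic energy between the separate, relaxed molecules of the two sides at ωB97M-V/def2-TZVP//B3LYP-D3(BJ)/def2-SVP in the gas phase. The endo bonded counterpart shows a reaction energy on the endo substituted carbons bonded path of -56.8 kcal/mol in electronic energy between the separate, relaxed molecules of the two sides at ωB97M-V/def2-TZVP//B3LYP-D3(BJ)/def2-SVP in the gas phase. The endo apart product comes with a reaction energy on the endo substituted carbons apart path of -56.5 kcal/mol in electronic energy between the separate, relaxed molecules of the two sides at ωB97M-V/def2-TZVP//B3LYP-D3(BJ)/def2-SVP in the gas phase. The exo bonded product comes with a reaction energy on the exo substituted carbons bonded path of -55.1 kcal/mol in electronic energy between the separate, relaxed molecules of the two sides at ωB97M-V/def2-TZVP//B3LYP-D3(BJ)/def2-SVP in the gas phase.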